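`CCCC(CCC)[S@@H+:4][SiH2-:2]`

In the reactant, sulfur S4 carries three substituents: a secondary carbon with two propyl chains, the hydrogen H4 and the silicon Si2. Si2 carries two further hydrogens and no other group. As drawn, S4 bears a formal positive charge and Si2 a formal negative charge. The reaction reads `CCCC(CCC)[S@@H+:4][SiH2-:2]>>CCCC(CCC)[S:4][SiH3:2]`. The step drawn here, read from left to right, is a shift of a hydrogen from sulfur to silicon in the Lewis adduct of a silylene with a single thiol molecule, the second half of the insertion into the S-H bond, computed in the gas phase. Reading the two structures side by side, H4 changes its partner: the bond Si2-H4 forms and the bond S4-H4 breaks in the same step, and both formal charges are gone in the product. The carbon skeleton stays untouched.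

How high is the saddle point between these two structures? And how does that height depend on what is counted: the kind of energy, the level of theory, the medium? Energies are given in electronic energy at ωB97M-V/def2-TZVP//B3LYP-D3(BJ)/def2-SVP in the gas phase and a barrier is counted from the reactant at its lowest located minimum, unless something else is named. The step faces a 19.2 kcal/mol barrier above the reactant at its lowest located minimum, in electronic energy at ωB97M-V/def2-TZVP//B3LYP-D3(BJ)/def2-SVP in the gas phase.

The first term beyond the bare electronic energy is the zero point, and with it the step has a 17.0 kcal/mol barrier above the reactant at its lowest located minimum, in electronic energy with zero-point energy at ωB97M-V/def2-TZVP//B3LYP-D3(BJ)/def2-SVP in the gas phase. Enthalpy comes next, with a 16.8 kcal/mol barrier above the reactant at its lowest located minimum, in enthalpy at ωB97M-V/def2-TZVP//B3LYP-D3(BJ)/def2-SVP in the gas phase. The free energy of activation is the difference in Gibbs free energy between the saddle point and the starting minimum, the quantity that enters the rate constant of transition state theory. For this step the calculation places it as a 17.6 kcal/mol barrier above the reactant at its lowest located minimum, in free energy (harmonic, 1 atm) at ωB97M-V/def2-TZVP//B3LYP-D3(BJ)/def2-SVP in the gas phase. The treatment of low modes is the next choice, and it gives a 17.3 kcal/mol barrier above the reactant at its lowest located minimum, in free energy (low modes after Grimme, 1 atm) at ωB97M-V/def2-TZVP//B3LYP-D3(BJ)/def2-SVP in the gas phase. The standard state closes the series, with a 17.6 kcal/mol barrier above the reactant at its lowest located minimum, in free energy (harmonic, 1 M) at ωB97M-V/def2-TZVP//B3LYP-D3(BJ)/def2-SVP in the gas phase and a 17.3 kcal/mol barrier above the reactant at its lowest located minimum, in free energy (low modes after Grimme, 1 M) at ωB97M-V/def2-TZVP//B3LYP-D3(BJ)/def2-SVP in the gas phase.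

Shifts describe this passage at the level of the geometries. Going from electronic energy to electronic energy with zero-point energy at B3LYP-D3(BJ)/def2-SVP in the gas phase lowers the barrier, counted from the reactant at its lowest located minimum, by 2.2 kcal/mol, and going from electronic energy to enthalpy at B3LYP-D3(BJ)/def2-SVP in the gas phase lowers the barrier, counted from the reactant at its lowest located minimum, by 2.4 kcal/mol. For the free energy, going from electronic energy to free energy (harmonic, 1 atm) at B3LYP-D3(BJ)/def2-SVP in the gas phase lowers the barrier, counted from the reactant at its lowest located minimum, by 1.6 kcal/mol, and going from electronic energy to free energy (low modes after Grimme, 1 atm) at B3LYP-D3(BJ)/def2-SVP in the gas phase lowers the barrier, counted from the reactant at its lowest located minimum, by 1.9 kcal/mol.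

The level of theory can be varied on fixed structures. One set of structures, the saddle point and the minima on both sides as optimised at B3LYP-D3(BJ)/def2-SVP, gives a barrier in electronic energy above the reactant at its lowest located minimum in the gas phase of 15.7 kcal/mol at B3LYP-D3(BJ)/def2-SVP, 18.1 kcal/mol at B3LYP-D3(BJ)/6-31G(d), 16.9 kcal/mol at B3LYP-D3(BJ)/def2-TZVP, 17.0 kcal/mol at ωB97X-D/def2-SVP and 19.2 kcal/mol at ωB97M-V/def2-TZVP. Set against the level of the geometries, in electronic energy in the gas phase, the change from B3LYP-D3(BJ)/def2-SVP to B3LYP-D3(BJ)/6-31G(d)//B3LYP-D3(BJ)/def2-SVP raises the barrier, counted from the reactant at its lowest located minimum, by 2.4 kcal/mol. In electronic energy in the gas phase, the change from B3LYP-D3(BJ)/def2-SVP to B3LYP-D3(BJ)/def2-TZVP//B3LYP-D3(BJ)/def2-SVP raises the barrier, counted from the reactant at its lowest located minimum, by 1.2 kcal/mol, and in electronic energy in the gas phase, the change from B3LYP-D3(BJ)/def2-SVP to ωB97X-D/def2-SVP//B3LYP-D3(BJ)/def2-SVP raises the barrier, counted from the reactant at its lowest located minimum, by 1.3 kcal/mol.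

The medium is the last variable. The barrier, counted from the reactant at its lowest located minimum, rises by 2.4 kcal/mol on the way from the gas phase into a conductor-like polarizable continuum model of toluene, at B3LYP-D3(BJ)/def2-SVP, in electronic energy, and the barrier, counted from the reactant at its lowest located minimum, rises by 1.9 kcal/mol on the way from the gas phase into the SMD (solvation model based on density) continuum model of toluene, at B3LYP-D3(BJ)/def2-SVP, in electronic energy. The barrier, counted from the reactant at its lowest located minimum, rises by 4.6 kcal/mol on the way from the gas phase into a conductor-like polarizable continuum model of acetonitrile, at B3LYP-D3(BJ)/def2-SVP, in electronic energy, and the barrier, counted from the reactant at its lowest located minimum, rises by 4.2 kcal/mol on the way from the gas phase into the SMD (solvation model based on density) continuum model of acetonitrile, at B3LYP-D3(BJ)/def2-SVP, in electronic energy.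

The step leads on to the product. The path shows a -44.1 kcal/mol reaction energy between the minima at the two ends of the path, in electronic energy at B3LYP-D3(BJ)/def2-SVP in the gas phase. The step has a -45.2 kcal/mol reaction energy between the minima at the two ends of the path, in electronic energy at ωB97M-V/def2-TZVP//B3LYP-D3(BJ)/def2-SVP in the gas phase.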